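What does each labelled atom do in these two reactions, and what does the calculation make of them?

Start with the first reaction, `C=[CH:5][O:3][C@:13](C)(N)[OH:12]>>C[C:13](N)=[O:3].C=[CH:5][OH:12]`. Four atoms carry labels in it. C5 is the inner carbon of a vinyl group: it holds one hydrogen, a double bond to an unlabelled methylene end, and a single bond to O3. O3 is the oxygen of an ether link, and its other neighbour is C13. C13 is a stereocentre with four different groups on it: O3, a methyl group, an amino group and O12. O12 is a hydroxyl oxygen, bonded to C13 and to its own hydrogen. The reactant is therefore one carbon, C13, with two oxygens on it, and the vinyl group is tied to that carbon through O3.

On the right of the arrow stand two molecules. One is acetamide: C13 now carries the methyl group, the amino group and a double bond to O3. The other is vinyl alcohol: C5 holds its double bond to the methylene end, and O12, with its hydrogen, is now bonded to C5. The methyl group, the amino group and the vinyl double bond appear unchanged on both sides of the arrow.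

Read the change bond by bond. C5-O12 forms. C5-O3 breaks. C13-O12 breaks. C13-O3 rises to a double bond. The hydroxyl oxygen O12 has changed carbons, from C13 to C5, while O3 stays on C13 and parts from C5. The reacting atoms form a ring of four atoms at the saddle point: C5, O3, C13 and O12. Every hydrogen stays on the atom that held it in the reactant. The reactant has nine bonds to hydrogen: two on the methylene end, one on C5, three on the methyl group, two on the amino group and one on O12. The two products hold the same nine between them.

Now the second reaction, `O[C:7](=[O:11])[NH:8][CH2:6][CH3:4]>>[CH2:4]=[CH2:6].O[C:7]([OH:11])=[NH:8]`. Five atoms carry labels here. C7 is the carbon of a carbamic acid group: it holds a hydroxyl group with no label, a double bond to O11 and a single bond to N8. O11 is the carbonyl oxygen of that group. N8 is its nitrogen, with one hydrogen of its own, and it joins C7 to an ethyl group. C6 is the methylene carbon of the ethyl group, bonded to N8 and to C4. C4 is the methyl carbon at the end of the chain, and H4 is one of its three hydrogens.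

Two molecules stand on the right here too. One is ethene, with C4 and C6 joined by a double bond. The other holds C7 with two hydroxyl groups and a double bond to N8. One of those hydroxyl groups is new, made of O11 and H4, and N8 keeps its own hydrogen.

Six bonds change. O11-H4 forms. C4-H4 breaks. C6-N8 breaks. C6-C4 rises to a double bond. N8-C7 rises to a double bond. C7-O11 drops to a single bond. Walk round the atoms and the whole change reads as one circuit: H4 leaves C4 for O11, the ethyl group parts from N8 as ethene, and the double bond on C7 passes from O11 to N8. The reacting atoms form a ring of six atoms at the saddle point: H4, C4, C6, N8, C7 and O11. The reactant has seven bonds to hydrogen: three on C4, two on C6, one on N8 and one on the unlabelled hydroxyl group. The right of the arrow again holds seven, with the former H4 now on O11.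

Lay the two drawings next to each other. Each reactant is a neutral molecule with a central carbon that carries both nitrogen and oxygen. The first reactant has seven atoms other than hydrogen, the second six, and a stereocentre stands in the first alone. The first reaction passes a whole hydroxyl group between two carbons; the second reaction passes a single hydrogen from carbon to oxygen. In the first reaction a carbon-oxygen double bond appears on the right of the arrow. In the second reaction a carbon-oxygen double bond goes, and a carbon-nitrogen and a carbon-carbon double bond appear.

Side by side, in the second reaction a hydrogen is among the atoms whose bonds form or break, in the first reaction none is; both start from one molecule and end as more than one; the two are paired because their electronic barriers lie within 5.0 kcal/mol, their heavy atoms within three, they share no molecule and are not of one class. The level is ωB97M-V/def2-TZVP on geometries from B3LYP-D3(BJ)/def2-SVP in the gas phase throughout; each barrier is counted from the minimum at the reactant end of the path. Temperature 298.15 K; zero-point and thermal terms from a frequency calculation at B3LYP-D3(BJ)/def2-SVP. For the first reaction, in kcal/mol: 66.9 in electronic energy, 64.2 with zero-point energy, 64.2 as an enthalpy, 64.6 as a free energy (harmonic, 1 atm), 64.5 as a free energy (low modes after Grimme, 1 M). For the second reaction, in kcal/mol: 71.2 in electronic energy, 66.3 with zero-point energy, 66.0 as an enthalpy, 67.0 as a free energy (harmonic, 1 atm), 66.7 as a free energy (low modes after Grimme, 1 M). Moving the standard state from 1 atm to 1 M leaves both free-energy barriers as they are: in each reaction one species goes in and one saddle point comes out. What is left of the last step once the standard state is set aside, -0.1 in the first reaction and -0.3 kcal/mol in the second, is the low modes' treatment after Grimme. In electronic energy the second reaction's barrier is the higher by 4.3 kcal/mol, in free energy (low modes after Grimme, 1 M) by 2.2 kcal/mol: the gap has shrunk by 2.1 kcal/mol. Zero-point energy changes the first reaction's barrier less the second's by +2.2, the step to enthalpy by +0.3, the step to free energy by -0.6 and the last step by +0.2 kcal/mol: +2.1 kcal/mol in all, from -4.3 kcal/mol in electronic energy to -2.2 kcal/mol in free energy (low modes after Grimme, 1 M); a plus raises the first reaction's barrier against the second's. No other step moves the gap as far as zero-point energy does; in 81 of every 100 pairs of this kind (a hydrogen at the changing bonds in one reaction alone; both from one molecule to more than one) drawn as this one is, computed alike, in which one step leads at all, the same step leads; the parts of zero-point energy and of the step to free energy have opposite signs. Zero-point energy shifts the second reaction's barrier by -4.9 and the first reaction's by -2.7 kcal/mol; 2.2 kcal/mol lies between the two steps, and the lower one is the second reaction's.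

The bond C4-H4 sits on the methyl carbon of the ethyl group that N8 carries. In the calculation, the first reaction has nine modes above 2,500 cm-1 in the reactant and nine at the saddle point; the second has seven and six; in both the first count equals the number of bonds to hydrogen atoms; in the second reaction one bond to hydrogen breaks, C4-H4, and one such mode is missing at the saddle point; in the first reaction none breaks and none is missing. Split between the stretches of the bonds to hydrogen and everything else, the first reaction's zero-point step has 0.0 from the modes above 2,500 cm-1 and -2.7 kcal/mol from all other modes together, the second's -4.1 and -0.8 kcal/mol: the part of the modes above 2,500 cm-1 is the lower in the second reaction, by 4.1 kcal/mol. Turning back to our own pair, as in 82 of 100 pairs of this kind, the reaction with a hydrogen among the atoms whose bonds form or break has the lower zero-point step; this share is counted over all pairs of the kind, and asks only which zero-point step is the lower. In the second reaction one stretch of a bond to hydrogen, a mode above 2,500 cm-1, is there in the reactant and not at the saddle point: that of the bond that breaks; its zero-point energy comes off the barrier; of the 4.1 kcal/mol that the modes above 2,500 cm-1 put between the two zero-point steps, all other modes together take back 1.9 kcal/mol.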